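Both reactants are five-membered cyclic sulfones: `C[C@@H:3]1[CH:6]=[C:2](F)[CH2:7][S:8]1(=O)=O` for the fluoro member and `C[C@H:3]1[CH:6]=[C:2](C2CCC2)[CH2:7][S:8]1(=O)=O` for the cyclobutyl member. S8 carries two oxygen atoms and is bonded to C3, which bears a methyl group, and to the methylene carbon C7. The ring double bond joins C6 and C2. The one change lies on C2: a fluorine atom in one member, a cyclobutyl group in the other. In the step, C3-S8 and C7-S8 break and sulfur dioxide leaves. C3-C6 and C2-C7 rise to double bonds, and C6-C2 drops to a single bond. The varied group thus stands on an atom of the shifting double bonds, right beside C7, an atom that loses its bond to sulfur.

The forecaster reasoned that the carbon fragment would take on partial allylic and cationic character at the transition state. It reasoned that the cyclobutyl group would let charge spread into this fragment and would stabilize the transition state. The forecaster expected fluorine to pull density away from the allylic system and to raise the transition state energy. The forecaster concluded that the cyclobutyl member would have the lower barrier. It judged the size of the gap from the group's place one carbon removed from the breaking bonds.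

Unless something else is named, an energy here is an electronic energy at ωB97M-V/def2-TZVP on geometries from B3LYP-D3(BJ)/def2-SVP in the gas phase, and a barrier is counted from the reactant at its lowest located minimum. The blind forecast that the cyclobutyl member would have the lower barrier does not hold: the barrier in electronic energy above the reactant at its lowest located minimum at ωB97M-V/def2-TZVP//B3LYP-D3(BJ)/def2-SVP in the gas phase for the cyclobutyl member, 34.5 kcal/mol, is higher than that for the fluoro member, 31.2 kcal/mol. As for the size of the difference, the blind forecast of 2.0 kcal/mol for the gap by which the cyclobutyl member would lie below the other, both barriers taken in electronic energy above the reactant at its lowest located minimum at ωB97M-V/def2-TZVP//B3LYP-D3(BJ)/def2-SVP in the gas phase, came out 5.3 kcal/mol too large. In the calculation, the barrier in electronic energy above the reactant at its lowest located minimum at ωB97M-V/def2-TZVP//B3LYP-D3(BJ)/def2-SVP in the gas phase of the fluoro member lies 3.3 kcal/mol below that of the cyclobutyl member.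

Charges are IAO charges and bond orders are Wiberg bond orders in the IAO basis, at B3LYP-D3(BJ)/def2-SVP. The transition state of each member now comes under scrutiny, bond by bond. The group on C2 stands beside C7, and the inquiry opens with C7-S8. Here C7-S8 at the transition state of the cyclobutyl member, 2.13 Å, is shorter than that bond at the transition state of the fluoro member, 2.17 Å. C3 stands two bonds from C2, and the other breaking bond is C3-S8. C3-S8 at the transition state of the cyclobutyl member, 2.48 Å, is longer than that bond at the transition state of the fluoro member, 2.41 Å. Each member can then be read on its own. C3-S8 at the transition state of the cyclobutyl member, 2.48 Å, is longer than C7-S8, 2.13 Å, and at the transition state of the cyclobutyl member, C7-S8 is less advanced than C3-S8. C3-S8 at the transition state of the fluoro member, 2.41 Å, is longer than C7-S8, 2.17 Å. On the place of the saddle point along the path, the transition state is central in both members. The charges on the two carbons that part from sulfur come next: the charge on C7 at the transition state of the cyclobutyl member, -0.37 e, is more positive than that at the transition state of the fluoro member, -0.40 e, and the charge on C3 at the transition state of the cyclobutyl member, -0.12 e, and that at the transition state of the fluoro member, -0.12 e, are about the same. S8 itself carries a charge of 1.50 e on S8 at the transition state of the cyclobutyl member, against a charge of 1.52 e on S8 at the transition state of the fluoro member.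

The step ends with sulfur dioxide and the diene, `[CH2:7]=[C:2](F)/[CH:6]=[CH:3]/C` in the fluoro member and `[CH2:7]=[C:2](/[CH:6]=[CH:3]/C)C1CCC1` in the cyclobutyl member. For this end point, the reaction energy in electronic energy between the separate, relaxed molecules of the two sides at ωB97M-V/def2-TZVP//B3LYP-D3(BJ)/def2-SVP in the gas phase for the fluoro member, 13.1 kcal/mol, is lower than that for the cyclobutyl member, 18.8 kcal/mol. The method that supplied the geometries has its own figures: the barrier in electronic energy above the reactant at its lowest located minimum at B3LYP-D3(BJ)/def2-SVP in the gas phase for the cyclobutyl member, 19.7 kcal/mol, is higher than that for the fluoro member, 18.2 kcal/mol. Does the C3-S8 distance at the transition state go along with the barrier here?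

In this pair the lower barrier in electronic energy above the reactant at its lowest located minimum at ωB97M-V/def2-TZVP//B3LYP-D3(BJ)/def2-SVP in the gas phase goes with the shorter C3-S8 distance at the transition state.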